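What can the drawing settle before any energy is known? The reaction as drawn for the methoxymethyl member is `C=CC[N+:1](=[CH2:2])[O-:7].COC[C:3](C)=[CH2:4]>>C=CC[N:1]1[CH2:2][C@@:3](C)(COC)[CH2:4][O:7]1`. The dipole `C=CC[N+:1](=[CH2:2])[O-:7]` carries an allyl group on N1 and only hydrogens on C2. The alkene `COC[C:3](C)=[CH2:4]` has a bare methylene end at C4, and C3 holds a methyl group and the methoxymethyl group. In the ethyl member the alkene is `CC[C:3](C)=[CH2:4]`, and the rest is drawn alike. Two bonds form, C2-C3 and O7-C4, and they close a ring of five atoms: N1, C2, C3, C4 and O7. The varied group stands on C3, an atom that gains a bond. Its ether oxygen is one carbon removed from C3, and the ethyl group has a carbon in that place. Both members are taken through the exo transition state.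

What could be expected from the structures alone? The forecaster judged the two groups to be of like size at C3. It reasoned that the ether oxygen would draw electron density away from the alkene. An alkene slightly poorer in electrons should react a little more readily with the nitrone. The ether oxygen might also turn toward the hydrogens on C2 at the transition state, and that weak contact should give a small stabilisation that the ethyl group could not provide. The forecaster expected the methoxymethyl member to have the lower barrier, and it also guessed the size of the gap.

For the energies, unless something else is named, barriers are counted from the separated molecules and given in electronic energy, in the gas phase, at ωB97M-V/def2-TZVP//B3LYP-D3(BJ)/def2-SVP. On the order of the two members, the blind forecast that the methoxymethyl member would have the lower barrier holds: the barrier in electronic energy above the separated molecules at ωB97M-V/def2-TZVP//B3LYP-D3(BJ)/def2-SVP in the gas phase for the ethyl member, 18.0 kcal/mol, is higher than that for the methoxymethyl member, 14.2 kcal/mol. The blind forecast of 1.2 kcal/mol for the gap by which the methoxymethyl member would lie below the other, both barriers taken in electronic energy above the separated molecules at ωB97M-V/def2-TZVP//B3LYP-D3(BJ)/def2-SVP in the gas phase, came out 2.6 kcal/mol too small.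

What is the gap as a single figure? In the calculation, the barrier in electronic energy above the separated molecules at ωB97M-V/def2-TZVP//B3LYP-D3(BJ)/def2-SVP in the gas phase of the methoxymethyl member lies 3.8 kcal/mol below that of the ethyl member.

What do the two transition states look like, bond by bond? Two terms need fixing here: by bond order is meant the Wiberg bond order in the IAO basis, by charge the IAO charge, at B3LYP-D3(BJ)/def2-SVP. The group sits on C3. The bond to ask about is C2-C3, which closes on that atom; then comes O7-C4 at the methylene end, and then the charges on C2, O7, C3 and C4. Set side by side in the optimised structures, the two members are about the same in the C2-C3 distance, the O7-C4 distance, the charge on C2, the charge on O7, the charge on C3 and the charge on C4, all at the transition state. And where on the path does each saddle point stand? The transition state is central in both members.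

Where does each member end, once the ring is closed? The reaction energy in electronic energy between the separate, relaxed molecules of the two sides at ωB97M-V/def2-TZVP//B3LYP-D3(BJ)/def2-SVP in the gas phase for the methoxymethyl member, -34.3 kcal/mol, is lower than that for the ethyl member, -31.5 kcal/mol.

One check remains: what do the energies of the geometry's own method say? The barrier in electronic energy above the separated molecules at B3LYP-D3(BJ)/def2-SVP in the gas phase for the methoxymethyl member, 8.1 kcal/mol, is lower than that for the ethyl member, 12.1 kcal/mol.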